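The aromatic end stays the same on both sides of the step in `N#Cc1ccc2c(-c3cc4cc(C[N:4]5[CH2:5][CH2:2][CH:7]([CH2:3]N)[CH2:1][CH2:6]5)ccc4[nH]3)n[nH]c2c1`: an indazole bearing a nitrile on its benzene ring is joined by a single bond to an indole, and the benzene ring of that indole carries a methylene arm ending at N4. No bond forms or breaks: this is a piperidine ring leaving its chair. The ring that moves runs N4-C5-C2-C7-C1-C6 and returns to N4, with methylene groups at C5, C2, C1 and C6. It carries substituents only at its far ends: the arm on N4 and, across the ring on C7, the aminomethyl group whose carbon is C3. Behind both energies and geometries stands a neural network potential, OrbMol v2. The motion is a fold, carried by the torsions along the chain C6-C1-C7-C2-C5-N4, and the aromatic end and the amino group travel as passengers on the ring atoms that hold them. The drawing leaves several things open. Which chair is the start, and where does C3 stand in it? What form lies on the far side of the top? Does the ring pucker change along the way, and does the geometry at N4 change with it? What does the passage cost, and where does the second minimum lie against the first? The chair is the one in which C3 on C7 is equatorial. A chair lies at the start and a boat-like form at the end. The potential was built to copy ωB97M-V in def2-TZVPD. The ring pucker and the nitrogen tell the shape at each point. In the chair the total pucker of the ring is 0.53 Å, at the top 0.52 Å, in the boat-like form 0.68 Å. The sum of the three bond angles at N4 is about 345° in the chair, 350° at the top and about 350° in the boat-like form. The zero is the starting form, in gas-phase electronic energy, unless noted. The passage from the chair to the top crosses a 10.5 kcal/mol barrier in electronic energy. The barrier rests on a single initial conformer. The same passage carries a barrier of 11.4 kcal/mol in free energy at 298 K, low modes treated after Grimme. The second minimum sits 4.7 kcal/mol above the first in electronic energy. In free energy at 298 K, the end minus the start is 5.6 kcal/mol. The boat-like form sits behind 5.8 kcal/mol in electronic energy for the reverse step. The other chair lies beyond this step and was not calculated.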